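The forecaster could see the structures and the bonds that change. It could see the level and the medium too. It could see no number of the calculation. I put the step down as drawn: `C[C@]1(Oc2c(C=C1)c(O)c(C(=O)/C=C/c1c(O)[cH:4][cH:1][c:9](O)c1)cc2O)CC[C@H](O)C(=C)C.[CH3:3]>>C(C[C@@]1(C)C=Cc2c(c(O)cc(c2O)C(=O)/C=C/C2C(O)=[CH:4][C@@H:1]([C:9](C=2)O)[CH3:3])O1)[C@H](O)C(=C)C`. The change drawn is an addition of a small carbon radical to a ring carbon of a six-membered aromatic ring.

I read the drawing before anything else. C1 carries one hydrogen and sits between C9 and C4 in the six-membered ring. C9 bears a hydroxyl group. As drawn, C1-C3 forms and no bond breaks. C9-C1 and C1-C4 drop to single bonds. In the product C1 bears its hydrogen and the methyl carbon C3, and the radical centre is drawn on C9. That is my reading, and I commit to it.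

Now the forecaster's reasoning. The forecaster reasoned that the methyl radical was reactive and mildly nucleophilic. The forecaster expected an early transition state. It thought that C1 would be easy to reach with only a hydrogen on it. It pictured the unpaired electron spread over C9, C4 and the ring carbon para to C1. It thought that the hydroxyl group on C9 would stabilise the spin. It reasoned that the para carbon would pass spin into the conjugated alkene and carbonyl group. It expected part of this stabilisation to show at the transition state. It reasoned that the electronic barrier should fall somewhat below that of plain benzene. The forecaster argued that the free energy barrier would exceed the electronic term because two species combined into one. It assumed that the new low modes would pay back only part of that cost. It reasoned that an early transition state would leave the forming bond C1-C3 long. It guessed a value for the barrier and a length for that bond.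

Now I turn to the calculation. One convention comes before any energy: gas-phase free energy (298 K, 1 atm, Grimme's treatment of low modes) is meant, counted from the isolated molecules. The neural network potential OrbMol v2 gave both geometries and energies.

I take the height of the barrier. The calculation arrives at a barrier of 18.4 kcal/mol. The blind forecast of 14.0 kcal/mol for the barrier lies 4.4 kcal/mol under the calculated value. For the step as a whole I note a reaction energy that comes to -11.0 kcal/mol between the separate, relaxed molecules of both sides. A single starting conformer lies behind the barrier.

Then the geometry. I look at the ring around C1. The ring shows C9-C1 measuring 1.39 Å at the path's reactant end and a C1-C4 distance of 1.38 Å at the path's start. Next come a C9-C1 distance of 1.41 Å at the transition state and a C1-C4 distance of 1.40 Å in the transition state. Then come a C9-C1 distance of 1.49 Å at the product end and a C1-C4 distance of 1.50 Å at the path's product end.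

One bond remains, the new one. The methyl carbon ends up bonded to the ring with C1-C3 at 1.54 Å at the end of the path. Against that I set a C1-C3 distance of 2.26 Å at the transition state. The forecast of 2.32 Å for C1-C3 is 0.06 Å longer than the calculated value. The potential was trained to match ωB97M-V with def2-TZVPD. To match DFT on like steps, the energy of the separated reactants was raised by four tenths of a kcal/mol.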